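`N#C[CH2:7][CH2:9][CH2:3][OH:8]`

Reading the drawing: C7 carries the cyano group and the hydrogen H7, C3 carries the hydroxyl oxygen O8 with its hydrogen H8, and C9 is the methylene between them. The reaction as drawn is `N#C[CH2:7][CH2:9][CH2:3][OH:8]>>N#C[CH:7]=[CH2:9].[H][H].[O:8]=[CH2:3]`. What changes in this step is this: a hydrogen-hydrogen bond forms, a carbon-carbon bond breaks, a carbon-hydrogen bond breaks, a hydrogen-oxygen bond breaks, a carbon-carbon single bond becomes a double bond and a carbon-oxygen single bond becomes a double bond; the class of this step holds steps that start from one molecule, taken from two public data sets and computed anew, that share one pattern of such changes with it. Of a structure only the changing bonds, and which of them have an atom in common, decide on membership; 8 non-hydrogen atoms is the largest member's size. The reactant is one open chain, a hydroxy nitrile with the cyano group at one end and the hydroxyl group at the other; three molecules come out of it: acrylonitrile, dihydrogen and formaldehyde. Note to self: the two hydrogens that pair up start on different atoms, H7 on carbon C7 and H8 on oxygen O8. C7-H7 breaks, O8-H8 breaks and H8-H7 forms. The chain is cut at C3-C9, which breaks. C9-C7 rises to a double bond and gives acrylonitrile: C7 now bears the cyano group and one hydrogen, and C9 is a methylene end. O8-C3 rises to a double bond and gives formaldehyde, with C3 bearing two hydrogens and O8 none. At the saddle point the reacting atoms form a ring of six atoms. Geometries from B3LYP-D3(BJ)/def2-SVP; on them electronic energies in the gas phase, barriers from the minimum at the reactant end of the path. From M06-2X/def2-TZVP to ωB97M-V/def2-TZVP this step's barrier goes from 96.3 kcal/mol to 96.5 kcal/mol: by +0.2 kcal/mol. Over 42 steps of the class, computed alike, that change has a median of +0.2 kcal/mol; its middle eight tenths run from -1.0 kcal/mol to +0.6 kcal/mol: this step lies inside that span. A small median move, +0.2 kcal/mol: the allowance is what to mind; for a next step of this class computed alike, add the class's median to its barrier at M06-2X/def2-TZVP and allow 1.2 kcal/mol either way for the barrier at ωB97M-V/def2-TZVP: it held in eight of ten or more of these steps. This step's own barriers, 96.3 kcal/mol at M06-2X/def2-TZVP and 96.5 kcal/mol at ωB97M-V/def2-TZVP, differ by 0.2 kcal/mol; the class's median added gives a sum of 96.5 kcal/mol, 0.0 kcal/mol away: within the allowance. The 42 steps counted include this step.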